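How far along its path does the saddle point of this step lie, and does the step go with the others of its class?

Let us begin at the reactant end of the path, before any bond has started to change. The step as drawn is `C[C@H:7]1[CH:2]=[CH:6][CH2:1][N:4]=[N:8]1>>C/[CH:7]=[CH:2]\[CH:6]=[CH2:1].[N:4]#[N:8]`. The step drawn here, read from left to right, is a retro-Diels-Alder loss of dinitrogen from a 3,6-dihydropyridazine to a diene.

Read the left side atom by atom. The reactant `C[C@H:7]1[CH:2]=[CH:6][CH2:1][N:4]=[N:8]1` is a single ring of six atoms, running C7, C2, C6, C1, N4, N8, with N8 joined to C7. The ring holds two double bonds, C2-C6 and N4-N8. The other four ring bonds are single: C7-C2, C6-C1, C1-N4 and C7-N8.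

Now the groups. C7 bears a methyl group and one hydrogen, and it is the one stereocentre of the ring as drawn. C1 is a methylene carbon, with two hydrogens and no other group. C2 and C6 each carry one hydrogen, and the two nitrogens carry nothing beyond their ring bonds. So the two carbons that hold the nitrogens differ by the methyl group on C7.

On the right stand two molecules: `[CH2:1]=[CH:6]/[CH:2]=[CH:7]\C`, a chain running C7, C2, C6, C1 with the methyl group still on C7, and `[N:4]#[N:8]`, which is dinitrogen and holds N4 and N8.

Two bonds break. C7-N8 breaks and C1-N4 breaks. These are the two links between the nitrogen pair and the carbon chain, so the ring opens and the nitrogens leave as one molecule. No bond forms between atoms that were apart. Everything else is a change of order between atoms that stay bonded: C7-C2 rises to a double bond, C6-C1 rises to a double bond, C2-C6 drops to a single bond, and N4-N8 rises to a triple bond. Each end carbon of the chain thus trades its bond to nitrogen for a double bond to its carbon neighbour. No bond to hydrogen changes.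

The two breaking bonds, C7-N8 and C1-N4, are the ones to watch along the path. In the product chain, C7-C2 is drawn cis, with the methyl group and C6 on the same side, and C1 is a methylene end.

At B3LYP-D3(BJ)/def2-SVP in the gas phase: electronic energies, counted from the minimum at the reactant end of the path; a bond's progress is the share made of its change in Wiberg bond order between the path's two ends. The step has a barrier of 11.9 kcal/mol and a reaction energy of -32.1 kcal/mol. The saddle point has C7-N8 at 1.84 Å (bond order 0.57) and C1-N4 at 1.87 Å (bond order 0.56). There the two breaking bonds have come 41% of their way on the mean; in its class, 274 steps computed alike, the median is 38% and eight of ten lie between 35% and 41%: this step lies at the upper edge of that span, within a point of its end. Up to a reaction energy of -31.5 kcal/mol, their median, these steps make up the more downhill half, with saddle points at a median of 38%; the other half at 39%: within a point of each other: in this class the two halves do not part; this step is of the more downhill half. Beside two other classes computed alike, from the most downhill on, each with its median reaction energy and the median of how far the bonds have come at its saddle points: this step's own class, 274 steps: -31.5 kcal/mol, 38%; 342 steps of the kind a [2+2] cycloaddition of a ketene with a carbonyl compound to a beta-lactone: -30.7 kcal/mol, 34%; 74 steps of the kind a loss of dinitrogen from a 2,5-disubstituted tetrazole to a nitrile imine: +20.4 kcal/mol, 68%. In this step's class the bonds have come within 3 points of the class's median in eight of ten or more of the steps: so much to allow for on a next step of the class.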